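Which groups sit on or next to the reacting atoms of `COC(=O)[C:2]1=[C:1](c2cc(F)cc(F)c2)[CH2:8][S:6](=O)(=O)[CH2:9]1>>COC(=O)[C:2]([C:1](c1cc(F)cc(F)c1)=[CH2:8])=[CH2:9].O=[S:6]=O`? The ring carbon C1 bears a difluorophenyl group, with its two fluorines meta to the point of attachment. Its neighbour C2 bears a methyl ester group, joined through the carbonyl carbon. C1 and C2 share the double bond of the ring, and neither carries a hydrogen. C8 and C9 are methylene carbons with two hydrogens each; C8 stands next to C1, and C9 stands next to C2. S6 lies between these two methylene carbons and bears two oxygens, so it is the sulfur of a sulfone.

The step drawn here, read from left to right, is a cheletropic loss of sulfur dioxide from a 3-sulfolene to a diene.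

What does the reactant look like as a whole? In `COC(=O)[C:2]1=[C:1](c2cc(F)cc(F)c2)[CH2:8][S:6](=O)(=O)[CH2:9]1` the ring has five atoms, in the order C2, C1, C8, S6, C9. Four of them are carbon and one is sulfur. The aryl and ester groups are the only substituents on the ring carbons, and the two oxygens are the only ones on sulfur.

Which bonds break? C8-S6 breaks and C9-S6 breaks. These are the only two links between S6 and the carbon skeleton, so sulfur departs with its two oxygens as `O=S=O`. The ring is opened, and one molecule becomes two.

What happens in the carbon skeleton? C8-C1 rises to a double bond. C2-C9 rises to a double bond. C1-C2 drops to a single bond. These three bonds join atoms that are already bonded in the reactant, so no new connection forms between atoms, and no hydrogen moves from one atom to another.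

What is left on the four carbons? The diene `[CH2:9]=[C:2]([C:1](=[CH2:8])c1cc(F)cc(F)c1)C(=O)OC` is an open chain running C8, C1, C2, C9. C8 and C9 are now its methylene ends. The difluorophenyl group stays on C1 and the methyl ester group stays on C2, so both substituents stand on the two inner carbons of the chain, each beside one of the carbons that has lost its bond to sulfur.

Energies are electronic, at B3LYP-D3(BJ)/def2-SVP in the gas phase, counted from the minimum at the reactant end of the path; how far a bond has come means the share made of its change in Wiberg bond order between the path's two ends. 20.2 kcal/mol up to the saddle point, -0.8 kcal/mol from end to end of the path. The saddle point has C8-S6 at 2.36 Å (bond order 0.32) and C9-S6 at 2.30 Å (bond order 0.35). The 408 steps of its class, computed alike, have a median of 54% for how far the two breaking bonds have come at the saddle point, and eight of ten lie between 50% and 58%; here it is 57% on the mean: this step lies at the upper edge of that span. These steps split at their median reaction energy, +1.1 kcal/mol: the half with the lower reaction energies has its saddle points at a median of 54%, the other half at 55%: in this class the two halves do not part clearly; this step is of the half with the lower reaction energies. Beside two other classes computed alike, from the most downhill on, each with its median reaction energy and the median of how far the bonds have come at its saddle points: a 1,3-dipolar cycloaddition of a nitrile oxide to an alkyne, 118 steps: -76.2 kcal/mol, 18%; a transfer of two hydrogens from an amine borane to an imine, 36 steps: -19.1 kcal/mol, 38%; this step's class, 408 steps: +1.1 kcal/mol, 54%. The def2-SVP basis is too small for the bonds of oxidised sulfur. With the geometries unchanged, a better level, ωB97M-V/def2-TZVP, gives this step a barrier of 34.3 kcal/mol and a reaction energy of +11.7 kcal/mol. In electronic energy the step is therefore uphill, not downhill. At ωB97M-V/def2-TZVP the median reaction energy for this step's class would be about +14 kcal/mol in place of +1.1 kcal/mol.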